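`C[C:9]1=[CH:8][C@@H:3]2[N:6]=[N:4][C@@:11]1(CO)[N:2]=[N:1]2>>C[c:9]1[c:11](CO)[n:4][n:6][cH:3][cH:8]1.[N:1]#[N:2]`

`COC(=O)C[C@:11]12[N:4]=[N:6][C@H:3]([N:1]=[N:2]1)[CH:8]=[C:9]2C>>COC(=O)C[c:11]1[n:4][n:6][cH:3][cH:8][c:9]1C.[N:1]#[N:2]`

The two reactions shown share their class: either one, taken from left to right as drawn, is a retro-Diels-Alder loss of dinitrogen from the bicyclic adduct of an azine and an alkyne.

One change between the two: C11 carries a hydroxymethyl group in the hydroxymethyl member and a (methoxycarbonyl)methyl group in the (methoxycarbonyl)methyl member. The labelled atoms and their bond changes are the same in both members. Left-hand side: one bicyclic molecule, bridgeheads C3 and C11, joined by three two-atom bridges, each drawn with a double bond: C9-C8, N6-N4 and N2-N1. Right-hand side: two molecules, dinitrogen from N1 and N2, and a six-membered aromatic ring made of C11, N4, N6, C3, C8 and C9. Gone on the right: C11-N2 and N1-C3. No new pair of atoms ends up bonded; what the right-hand side has instead are new bond types. N2-N1 is drawn triple there. In the ring, the drawn single bonds C11-N4, C11-C9, C3-N6 and C3-C8 and the drawn double bonds N6-N4 and C9-C8 are aromatic ring bonds. Where the varied group sits: directly on a reacting atom, on each side. That atom is the bridgehead C11 on the left-hand side and the ring carbon C11, between N4 and C9, on the right-hand side.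

The reaction energies compared come from the single level B3LYP-D3(BJ)/def2-SVP, for the gas phase; the four numbers rest on the structures optimised at B3LYP-D3(BJ)/def2-SVP, on which the harmonic frequencies are computed at the same level; for both members the reaction energy is taken between the separate, relaxed molecules of the two sides, right-hand side less left-hand side; two reaction energies within 1.0 kcal/mol of each other are too close to call; otherwise the more negative one is named as the lower; a molecule's zero-point-corrected energy takes in, beside the electronic energy, the energy that its harmonic vibrations keep at absolute zero.

In electronic energy the hydroxymethyl member shows a reaction energy of -57.7 kcal/mol, the (methoxycarbonyl)methyl member one of -60.1 kcal/mol: a difference of 2.4 kcal/mol, and the (methoxycarbonyl)methyl member lies lower.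

The hydroxymethyl member has a reaction energy of -60.1 kcal/mol in the zero-point-corrected energy, the (methoxycarbonyl)methyl member one of -62.5 kcal/mol; the (methoxycarbonyl)methyl member's reaction energy is the lower of the two, by 2.4 kcal/mol.

Subtracting the hydroxymethyl member's reaction energy from the (methoxycarbonyl)methyl member's gives the energy of a formal exchange: the (methoxycarbonyl)methyl member's reaction forwards, the hydroxymethyl member's backwards.

From electronic energy to the zero-point-corrected energy, -2.4 kcal/mol is the shift of the hydroxymethyl member's reaction energy and -2.4 kcal/mol that of the (methoxycarbonyl)methyl member's; the difference is -2.4 kcal/mol both times: unchanged to the tenth.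

The count for this class covers 53 pairs built from 42 reactions: the median sizes are 2.4 kcal/mol for the shift of a reaction energy and 0.1 kcal/mol for the change of a difference; in eight pairs out of ten the change stays at 0.2 kcal/mol or less; of 30 pairs with a lower member in electronic energy, that member is still the lower in the zero-point-corrected energy in 29, the other one in none, and the call is too close in 1; this pair was itself counted for the class.

Given a further pair from this class, the difference in electronic energy is kept as the estimate in the zero-point-corrected energy, with 0.2 kcal/mol either way covering eight cases out of ten; the ranking is kept in 29 of 30 ranked pairs; for a single reaction energy the median shift is 2.4 kcal/mol: at least twice a difference's 0.1 kcal/mol; the 0.2 kcal/mol reflects how the differences scatter, not how accurate the harmonic treatment is.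

In this pair the difference is the same to the tenth at both settings, within the rule's 0.2 kcal/mol; in electronic energy as in the zero-point-corrected energy, the lower reaction energy belongs to the (methoxycarbonyl)methyl member.

How often such an estimate holds was counted on some computed cases of the class; for further cases it may hold less often.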